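A four-membered lactone ring can be divided in two ways, and the fork lies in which pair of opposite ring bonds is taken apart. The starting structure is `O=[C:5]1[O:4][CH2:9][C@@H:1]1C(F)(F)F`: the carbonyl carbon C5 is bonded to the ring oxygen O4, O4 to the methylene carbon C9, C9 to C1, and C1 back to C5. C1 carries the trifluoromethyl group, and C5 carries the carbonyl oxygen outside the ring. The starting lactone of the second path is drawn as `O=[C:5]1[O:4][CH2:9][C@H:1]1C(F)(F)F`, with the same atoms, bonds and labels. The two drawings are mirror images, and either enantiomer can take either path.

On the loss of a ketene path, `O=[C:5]1[O:4][CH2:9][C@@H:1]1C(F)(F)F>>O=[C:5]=[CH:1]C(F)(F)F.[O:4]=[CH2:9]`, C1-C9 breaks and O4-C5 breaks. What remains of the ring is two pairs of atoms. C1-C5 rises to a double bond and becomes part of the ketene `O=C=CC(F)(F)F`. C9-O4 rises to a double bond and gives formaldehyde, `C=O`.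

On the loss of carbon dioxide path, `O=[C:5]1[O:4][CH2:9][C@H:1]1C(F)(F)F>>O=[C:5]=[O:4].FC(F)(F)[CH:1]=[CH2:9]`, the roles of the four ring bonds are exchanged. C1-C5 breaks and C9-O4 breaks. O4-C5 rises to a double bond in `O=C=O`, and C1-C9 rises to a double bond in the alkene `[CH2:9]=[CH:1]C(F)(F)F`, which keeps the trifluoromethyl group on C1.

The drawn structures leave several things open. How far apart are the atoms of the breaking bonds at each saddle point? Where along its path does each transition state lie? How high is each barrier from the common reactant, and what energy separates the two product sides from it?

The geometry comes before the energies. The optimised saddle point of the ketene route has lengths of 2.33 Å for C1-C9 and 1.71 Å for O4-C5 at the transition state of the loss of a ketene path. The optimised saddle point of the carbon dioxide route shows lengths of 1.92 Å for C1-C5 and 2.00 Å for C9-O4 at the transition state of the loss of carbon dioxide path. Lengths of different kinds of bond are hard to set against each other, and bond orders offer a common scale; the bond orders are of Wiberg's kind, in the IAO basis, at B3LYP-D3(BJ)/def2-SVP. On that scale, the two paths are about the same in the mean share of their change in bond order that the two breaking bonds have made and the synchronicity, all at the transition state. As to the position along the reaction coordinate, the transition state is central in both paths.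

The energies are the next question, and one convention covers them: the level is ωB97M-V/def2-TZVP//B3LYP-D3(BJ)/def2-SVP in the gas phase and the energies are given in electronic energy, unless something else is named; a barrier is counted from the reactant at its lowest located minimum. The product sides are taken up at this point, each as two separate molecules. In the calculation, the reaction energy in electronic energy between the separate, relaxed molecules of the two sides at ωB97M-V/def2-TZVP//B3LYP-D3(BJ)/def2-SVP in the gas phase on the loss of carbon dioxide path, -12.0 kcal/mol, is lower than that on the loss of a ketene path, 36.1 kcal/mol.

The barriers remain, both counted from the same lactone. At the level of the geometries themselves, the barrier in electronic energy above the reactant at its lowest located minimum at B3LYP-D3(BJ)/def2-SVP in the gas phase on the loss of a ketene path, 56.7 kcal/mol, is higher than that on the loss of carbon dioxide path, 39.9 kcal/mol. With the single-point energies on these geometries, from the loss of a ketene path to the loss of carbon dioxide path the barrier in electronic energy above the reactant at its lowest located minimum at ωB97M-V/def2-TZVP//B3LYP-D3(BJ)/def2-SVP in the gas phase goes down by 17.3 kcal/mol, from 60.5 kcal/mol to 43.2 kcal/mol. The verdict on the fork is that the loss of carbon dioxide path is favoured over the loss of a ketene path, of the paths computed.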